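Start with the ring in which the bonds change: at the transition state of the step `CC(C)(C)O[C:7]([CH2:8][CH2:9][CH:1]=[CH2:3])=[CH2:4]>>CC(C)(C)O[C:7](=[CH2:8])[CH2:4][CH2:3][CH:1]=[CH2:9]`, the reacting atoms C1, C3, C4, C7, C8 and C9 form a ring of six atoms, with the shape of a boat. Where do you find those six atoms in the reactant? They make up an open chain of carbons: C4, C7, C8, C9, C1, C3, in that order. C4 is a methylene end, double-bonded to C7. C7 carries the tert-butoxy oxygen. C8 and C9 are the two methylene carbons in the middle. C1 bears one hydrogen and is double-bonded to C3, the other methylene end.

So what has to happen? The two ends of the chain meet: C3-C4 forms. The bond at the middle of the chain, C9-C8, breaks. Now look at the double bonds. C1-C9 rises to a double bond and C8-C7 rises to a double bond. C3-C1 drops to a single bond and C7-C4 drops to a single bond. What is the balance? One single bond is lost and one is made, two double bonds are lost and two are made, all in the same step.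

What does the new chain look like? Read it off the product: C8, C7, C4, C3, C1, C9, in that order, with C8 and C9 as the methylene ends and C4 and C3 as the two methylene carbons in the middle. And the tert-butoxy group? It stays on C7, one atom in from the end of the chain, and no bond to oxygen changes. Strip off the labels and the product reads `C=CCCC(=C)OC(C)(C)C`, the very string of the reactant, `C=CCCC(=C)OC(C)(C)C`. The step turns this molecule into itself, and only the labels tell you which carbons have changed roles.

Each number in a solvent rests on single points at the gas-phase geometries, in electronic energy at B3LYP-D3(BJ)/def2-SVP, and is set against the gas phase; the barrier is counted from the minimum at the reactant end of the path; up to 0.5 kcal/mol counts as about the same. The calculation finds a barrier of 37.7 kcal/mol in the gas phase. For acetonitrile, the conductor-like model leaves the barrier unchanged to the tenth of a kcal/mol; SMD lowers it by 0.1 kcal/mol: both count as about the same as in the gas phase. For toluene, the conductor-like model leaves the barrier unchanged to the tenth of a kcal/mol; SMD leaves it unchanged to the tenth of a kcal/mol: both count as about the same as in the gas phase. Between the two solvents in the conductor-like model the barrier differs by 0.0 kcal/mol, which counts as about the same. Charges are IAO charges. The labelled atoms are the six chain carbons C1, C3, C4, C7, C8 and C9 as drawn: at them C3-C4 forms, C9-C8 breaks, C1-C9 and C8-C7 rise to double bonds, and C3-C1 and C7-C4 drop to single bonds. The labelled atoms bear about as much charge, whatever its sign, at the transition state as at the reactant end of the path. In every 100 steps computed alike whose labelled atoms bear about as much charge, signs aside, at the transition state, acetonitrile in the conductor-like model lowers the barrier in 51, raises it in 16 and leaves it about the same in 33: this step belongs to the 33 with about the same barrier; in SMD acetonitrile leaves this step's barrier about the same.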